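`Clc1ccccc1[C:4]1=[C:6](Cl)[C:9](=[O:7])[C:5](=[O:8])[O:2]1`

Start with the drawing. The five-membered ring runs O2, C4, C6, C9, C5 and back to O2. C4 carries a chlorophenyl ring, with its chlorine ortho to the attachment point, and is double-bonded to C6. C6 carries a chlorine of its own. C9 is a ketone carbon with O7. Its neighbour C5 is a carbonyl carbon with O8, and C5 is also bonded to the ring oxygen O2.

Written out, the step is `Clc1ccccc1[C:4]1=[C:6](Cl)[C:9](=[O:7])[C:5](=[O:8])[O:2]1>>[O+:8]#[C-:5].Clc1ccccc1[C:4](=[O:2])[C:6](Cl)=[C:9]=[O:7]`.

The step drawn here, read from left to right, is a loss of carbon monoxide from a furan-2,3-dione to an alpha-oxoketene.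

C5 has two ring bonds, O2-C5 and C5-C9, and both break, so C5 departs with O8 as carbon monoxide. O2-C4 rises to a double bond, C6-C4 drops to a single bond, C9-C6 rises to a double bond, and C5-O8 rises to a triple bond. What stays behind is an open chain. C4 is now a ketone carbon bearing the chlorophenyl ring, and C6, still holding its chlorine, is joined to C9 and O7 as a ketene.

The forecaster reasoned that two strong sigma bonds to a carbonyl carbon must break in a single motion. Carbon monoxide should appear only near the end of the path, which should make for a hard climb. The forecaster thought the aryl ring on C4 would conjugate with the new carbonyl and lower the product. The released carbon monoxide should be stable, but a ketene plus a ketone should be less well bound than the cyclic dione. The forecaster concluded that the step would cost energy overall.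

From here on, energies are given in electronic energy at ωB97M-V/def2-TZVP//B3LYP-D3(BJ)/def2-SVP in the gas phase, unless something else is named, and a barrier is counted from the reactant at its lowest located minimum.

The calculation gives the step a 30.3 kcal/mol barrier in electronic energy above the reactant at its lowest located minimum at ωB97M-V/def2-TZVP//B3LYP-D3(BJ)/def2-SVP in the gas phase.

On the height of the climb, the blind forecast of 34.0 kcal/mol for the barrier in electronic energy above the reactant at its lowest located minimum at ωB97M-V/def2-TZVP//B3LYP-D3(BJ)/def2-SVP in the gas phase was 3.7 kcal/mol too high.

That is one number for this saddle point, and the other kinds of energy each give their own. The first rung of the ladder brings a 27.4 kcal/mol barrier in electronic energy with zero-point energy above the reactant at its lowest located minimum at ωB97M-V/def2-TZVP//B3LYP-D3(BJ)/def2-SVP in the gas phase. The second rung has a 28.2 kcal/mol barrier in enthalpy above the reactant at its lowest located minimum at ωB97M-V/def2-TZVP//B3LYP-D3(BJ)/def2-SVP in the gas phase. Then comes a 25.9 kcal/mol barrier in free energy (harmonic, 1 atm) above the reactant at its lowest located minimum at ωB97M-V/def2-TZVP//B3LYP-D3(BJ)/def2-SVP in the gas phase. Changing the standard state gives a 25.9 kcal/mol barrier in free energy (harmonic, 1 M) above the reactant at its lowest located minimum at ωB97M-V/def2-TZVP//B3LYP-D3(BJ)/def2-SVP in the gas phase.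

Note to self on Grimme's treatment of low modes: each vibration's entropy lies between that of a harmonic oscillator and that of a free rotor, the softer the vibration the closer to the rotor, while zero-point energy and enthalpy stay harmonic.

This treatment gives a 26.4 kcal/mol barrier in free energy (low modes after Grimme, 1 atm) above the reactant at its lowest located minimum at ωB97M-V/def2-TZVP//B3LYP-D3(BJ)/def2-SVP in the gas phase. At the other standard state it gives a 26.4 kcal/mol barrier in free energy (low modes after Grimme, 1 M) above the reactant at its lowest located minimum at ωB97M-V/def2-TZVP//B3LYP-D3(BJ)/def2-SVP in the gas phase.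

That leaves where the step ends up.

The path closes with a reaction energy of 15.6 kcal/mol in electronic energy between the minima at the two ends of the path at ωB97M-V/def2-TZVP//B3LYP-D3(BJ)/def2-SVP in the gas phase.

The geometry method has a reaction energy of 22.0 kcal/mol in electronic energy between the minima at the two ends of the path at B3LYP-D3(BJ)/def2-SVP in the gas phase.

Separation brings a reaction energy of 18.1 kcal/mol in electronic energy between the separate, relaxed molecules of the two sides at ωB97M-V/def2-TZVP//B3LYP-D3(BJ)/def2-SVP in the gas phase.

The blind forecast of 7.0 kcal/mol for the reaction energy in electronic energy between the separate, relaxed molecules of the two sides at ωB97M-V/def2-TZVP//B3LYP-D3(BJ)/def2-SVP in the gas phase was 11.1 kcal/mol too low.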